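A: The forecaster's first thought on seeing `C=C(C=O)/C(C)=C(/C)N` and `C=C=C(C)[C@@](C)(N)C=O` was of a formyl group that should wander from one end of a three-carbon unit to the other.

B: Read me the atoms as drawn.

A: In `C=[C:4]([CH:3]=O)/[C:6](C)=[C:5](/C)N>>C=[C:4]=[C:6](C)[C@@:5](C)(N)[CH:3]=O` the formyl carbon is C3. It sits on C4, which also carries the terminal methylene group. C4 is joined to C6, and C6 to C5, the carbon with the amino group and a methyl group. C4-C3 breaks and C5-C3 forms. C6-C4 rises to a double bond, so C4 ends as the middle carbon of an allene. C6-C5 drops to a single bond, and C5 ends with four different neighbours.

B: How did the forecaster reason toward a barrier?

A: The forecaster thought that such a shift of a carbon group in one act should be costly on orbital grounds. It reasoned that the carbonyl group could soften this only in part. The forecaster mistook C5 for the enamine's nucleophilic carbon, which is in fact C6, and so argued that the lone pair on nitrogen should push C5 toward C3, and that this help should bring the barrier below that of a bare hydrocarbon shift.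

B: And the geometry?

A: The forecaster pictured C3 bridging C4 and C5 through two partial bonds. It expected the breaking bond to be the more stretched of the two.

B: The position on the path?

A: The forecaster reasoned that the reactant should lose its conjugation between dienal and enamine nitrogen on going to the allene with an isolated aldehyde. It concluded that the step should cost energy, so the saddle point should look like the product.

B: Then to the calculation, geometry before energy. What does the path look like?

A: In the calculation the path has a single stage, and C3, C4, C6 and C5 form a ring of four atoms at the saddle point.

B: Take the new bond.

A: The optimised saddle point has a C5-C3 distance of 1.99 Å at the transition state, on the way to a C5-C3 distance of 1.54 Å at the product end of the path. On that distance, the blind forecast of 2.05 Å for C5-C3 at the transition state came out 0.06 Å too long, which counts as a hit.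

B: The old bond?

A: It starts from a C4-C3 distance of 1.50 Å at the reactant end of the path and reaches a C4-C3 distance of 2.00 Å at the transition state. The forecast of 2.15 Å for C4-C3 came out 0.15 Å too long, which counts as a hit.

B: Side by side?

A: C5-C3 at the transition state, 1.99 Å, and C4-C3, 2.00 Å, are about the same.

B: Lengths are one gauge. What do the bond orders say?

A: A word on terms: by bond order is meant the Wiberg bond order in the IAO basis, by charge the IAO charge, at B3LYP-D3(BJ)/def2-SVP. The bridging carbon is bound through a bond order of 0.45 for C5-C3 at the transition state and a bond order of 0.44 for C4-C3. The backbone shows a bond order of 1.28 for C6-C4 and a bond order of 1.17 for C6-C5.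

B: How far along is each bond?

A: C5-C3 stands at 48% of its change in bond order, and C4-C3 stands at 57% of its change in bond order. Across the pair, the two forming and breaking bonds have made 53% of their change in bond order on average. As to where the saddle point lies, the blind forecast that the transition state would be late does not hold: the saddle point is central.

B: Do the charges on the three atoms move?

A: For the migrating carbon the calculation finds C3 with a charge of 0.24 e at the reactant end of the path and C3 with a charge of 0.20 e at the transition state. The atom it leaves is C4 with a charge of -0.06 e at the reactant end of the path and C4 with a charge of -0.10 e at the transition state. The atom it joins is C5 with a charge of 0.12 e at the reactant end of the path and C5 with a charge of 0.09 e at the transition state.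

B: Now the energies. What convention?

A: It is this: unless something else is named, an energy here is an electronic energy at M06-2X/def2-TZVP on geometries from B3LYP-D3(BJ)/def2-SVP in the gas phase, and a barrier is counted from the minimum at the reactant end of the path. Between the two ends there is a reaction energy in electronic energy between the minima at the two ends of the path at M06-2X/def2-TZVP//B3LYP-D3(BJ)/def2-SVP in the gas phase that comes to 17.1 kcal/mol.

B: How high is the saddle point, and does the method matter?

A: Two other methods give a barrier in electronic energy above the minimum at the reactant end of the path at B3LYP-D3(BJ)/def2-SVP in the gas phase that comes to 72.6 kcal/mol and a barrier in electronic energy above the minimum at the reactant end of the path at ωB97M-V/def2-TZVP//B3LYP-D3(BJ)/def2-SVP in the gas phase that comes to 73.2 kcal/mol. The reference method yields a barrier in electronic energy above the minimum at the reactant end of the path at M06-2X/def2-TZVP//B3LYP-D3(BJ)/def2-SVP in the gas phase that comes to 72.8 kcal/mol.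

B: And against that number?

A: The blind forecast of 38.0 kcal/mol for the barrier in electronic energy above the minimum at the reactant end of the path at M06-2X/def2-TZVP//B3LYP-D3(BJ)/def2-SVP in the gas phase came out 34.8 kcal/mol too low.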